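`Br[c:4]1o[cH:3][cH:6][cH:1]1.O=C1C=C(F)C(=O)[CH:5]=[CH:10]1`
`Br[c:4]1o[cH:3][cH:6][cH:1]1.O=C1C=CC(=O)[CH:2]=[C:7]1F`

The diene `Br[c:4]1o[cH:3][cH:6][cH:1]1` is a five-membered ring in which C4 and C3 flank the ring oxygen; C4 carries the bromine and C3 a hydrogen, and C1 and C6 join them on the carbon side. The partner `O=C1C=CC(=O)C(F)=C1` is a six-membered ring with two carbonyl groups and two alkene units between them. One alkene, C5 and C10 in `O=C1C=C(F)C(=O)[CH:5]=[CH:10]1`, carries hydrogens at both ends. The other alkene, C2 and C7 in `O=C1C=CC(=O)[CH:2]=[C:7]1F`, carries the fluorine on C7 and a hydrogen on C2. C5 stands next to the carbonyl carbon that is also bonded to the fluorinated carbon, and C10 stands next to the other carbonyl carbon.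

The fork has three branchings. The diene ends can add to either alkene, the brominated end C4 can go to either end of that alkene, and each such pairing has an endo and an exo approach. Path 1 and path 2 form C4-C10 and C3-C5, path 1 endo and path 2 exo. Path 3 and path 4 form C4-C5 and C3-C10, path 3 endo and path 4 exo. Path 5 and path 6 form C4-C7 and C3-C2, path 5 endo and path 6 exo. Path 7 and path 8 form C4-C2 and C3-C7, path 7 endo and path 8 exo. In every path the reacting atoms form a ring of six atoms at the transition state, and C1-C6 rises to a double bond in the product, while C1-C4, C3-C6 and the reacting alkene (C5-C10 or C2-C7) drop to single bonds; path 1 written out is `Br[c:4]1o[cH:3][cH:6][cH:1]1.O=C1C=C(F)C(=O)[CH:5]=[CH:10]1>>O=C1C=C(F)C(=O)[C@@H:5]2[C@H:3]3O[C@:4](Br)([CH:1]=[CH:6]3)[C@H:10]12`.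

The forecaster reasoned that the alkene without fluorine should be the better partner for the diene. It reasoned that fluorine would push electron density into its alkene and that a new bond to C7 would create a quaternary fluorinated carbon, so that the four additions to the fluorinated alkene should lie as a block above the four additions to the other alkene. Within the fluorinated block the forecaster expected C2 to be the more electrophilic end (probably a mistake, since donation from fluorine enriches C2 and leaves C7 the more electrophilic) and C3 the more nucleophilic end of the diene, so that on this premise the pairing of C3 with C2 should beat the pairing of C3 with C7. For the other alkene the forecaster judged C5 to be slightly more electrophilic than C10, which is probably the wrong way round, and it thought that the orientation would count for less there than the approach. The forecaster expected endo to lie below exo in every pair.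

For the energies, barriers are counted from the separated molecules; unless something else is named they are given in electronic energy, in the gas phase, at ωB97M-V/def2-TZVP//B3LYP-D3(BJ)/def2-SVP. Concerning the sequence of the eight barriers, the blind forecast that the barriers would rise in the order path 1, path 3, path 2, path 4, path 5, path 6, path 7 and path 8 holds as far as the calculation tells them apart: in rising order of the barrier in electronic energy above the separated molecules at ωB97M-V/def2-TZVP//B3LYP-D3(BJ)/def2-SVP in the gas phase: path 1, 13.8 kcal/mol, and path 3, 13.9 kcal/mol, about the same; path 4, 15.6 kcal/mol, and path 2, 15.7 kcal/mol, about the same; path 7, 17.7 kcal/mol, and path 8, 17.9 kcal/mol, and path 5, 18.1 kcal/mol, and path 6, 18.2 kcal/mol, about the same. Across the whole fork the calculation finds a range of 4.4 kcal/mol between the lowest and the highest value of the barrier in electronic energy above the separated molecules at ωB97M-V/def2-TZVP//B3LYP-D3(BJ)/def2-SVP in the gas phase in the series. For the two endo additions to the alkene without fluorine, the barrier in electronic energy above the separated molecules at ωB97M-V/def2-TZVP//B3LYP-D3(BJ)/def2-SVP in the gas phase of path 3 and that of path 1 lie 0.1 kcal/mol apart, which counts as about the same, and path 1 and path 3 lie too close to name a winner.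

The transition states themselves come next; the charges are IAO charges and the bond orders are of Wiberg's kind, in the IAO basis, at B3LYP-D3(BJ)/def2-SVP. As to their place along the way, the transition state is central in all eight paths. The two new bonds of path 1 can be set side by side: at the transition state of path 1, C3-C5 and C4-C10 are about equally far along, and the optimised saddle point has a synchronicity of 0.98 at the transition state of path 1. With the orientation reversed and the approach exo, at the transition state of path 4, C3-C10 is further along than C4-C5, which goes with a synchronicity of 0.76 at the transition state of path 4. On the fluorinated alkene, C3-C7 is further along than C4-C2 at the transition state of path 8; the two alkene carbons there carry a charge of -0.24 e on C2 at the transition state of path 8 and a charge of 0.23 e on C7.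

Now the reaction energies: in rising order of the reaction energy in electronic energy between the separate, relaxed molecules of the two sides at ωB97M-V/def2-TZVP//B3LYP-D3(BJ)/def2-SVP in the gas phase: path 3, -13.8 kcal/mol, and path 1, -13.7 kcal/mol, and path 2, -13.0 kcal/mol, and path 4, -13.0 kcal/mol, about the same; path 7, -11.4 kcal/mol, and path 6, -11.3 kcal/mol, and path 8, -11.2 kcal/mol, and path 5, -10.5 kcal/mol, about the same. Does the reaction energy go along with the barrier here? Among the eight paths, in every pair that differs in both, the lower barrier in electronic energy above the separated molecules at ωB97M-V/def2-TZVP//B3LYP-D3(BJ)/def2-SVP in the gas phase goes with the lower reaction energy between the separate, relaxed molecules of the two sides; in four further pairs the barrier differs though the reaction energy does not.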